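Which groups sit at the reacting atoms as drawn? The reaction is `CCC[C:9](=[C:2]=[O:7])[C:10](C)=[O:4].C1C[C:6](=[O:1])C1>>CCC[C:9]1=[C:10](C)[O:4][C:6]2(CCC2)[O:1][C:2]1=[O:7]`. In the open-chain molecule, C9 carries a propyl chain and two further carbons, C2 and C10. C2 is the ketene carbon: it is double-bonded to both C9 and O7 and bears no other group. C10 is the carbonyl carbon of an acetyl group, with a methyl group on it and a double bond to O4. In cyclobutanone, C6 is double-bonded to O1 and lies in a four-membered carbon ring, with a methylene group on either side.

As drawn, from left to right, this step is a [4+2] cycloaddition of an alpha-oxoketene with a carbonyl compound to a 1,3-dioxin-4-one.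

Which new connections join the two molecules? O4-C6 forms: the acetyl oxygen binds the carbonyl carbon of cyclobutanone. C2-O1 forms: the oxygen of cyclobutanone binds the ketene carbon. Two bonds form, and no bond breaks.

What becomes of the bonds already drawn between the reacting atoms? O4-C10 drops to a single bond, and C10-C9 rises to a double bond. C9-C2 drops to a single bond, and C6-O1 drops to a single bond as well.

What is new in the product? It holds a six-membered ring made of C9, C10, O4, C6, O1 and C2. C9 and C10 are the two alkene carbons of this ring, still bearing the propyl chain and the methyl group. C2 bears O7 and O1, and C6 bears O1 and O4 and is now a spiro centre shared with the cyclobutane ring.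

Both barriers are electronic energies in the gas phase, counted from the separated molecules, on geometries from B3LYP-D3(BJ)/def2-SVP. 8.8 kcal/mol at B3LYP/def2-SVP, 2.2 kcal/mol at B3LYP-D3(BJ)/def2-SVP: this step's barrier moves by -6.6 kcal/mol between the two. For that change the class's median is -6.6 kcal/mol over 44 steps computed alike; eight of ten lie between -7.9 kcal/mol and -5.4 kcal/mol; this step lies inside that span. The barrier at B3LYP/def2-SVP with the class's median added came within 1.3 kcal/mol of the barrier at B3LYP-D3(BJ)/def2-SVP in eight of ten or more of these steps: allow for as much on a next step of the class. For this step the sum is 2.2 kcal/mol and the barrier at B3LYP-D3(BJ)/def2-SVP 2.2 kcal/mol: 0.0 kcal/mol apart, within the allowance; without the median added the miss is 6.6 kcal/mol; this step is one of the 44 steps counted.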